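What is the barrier of the step `O=[N+]([O-])c1ccc([C:6]#[CH:9])cc1.C[S:7][OH:4]>>C[S@:7]([C:6](c1ccc([N+](=O)[O-])cc1)=[CH2:9])=[O:4]`, and how far does the number differ from level to level on one set of optimised structures?

Two bonds have to be made, C9-H4 and C6-S7, and one has to be broken, O4-H4. H4 passes from O4 to the terminal carbon C9, and S7 attaches to C6, the alkyne carbon that carries the benzene ring with its nitro group. S7 keeps its methyl group and O4. C9-C6, a triple bond on the left, stands as a double bond on the right, and S7-O4 rises from a single to a double bond. The step drawn here, read from left to right, is a syn addition of a sulfenic acid to an alkyne over five centres, giving the vinyl sulfoxide.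

The saddle point and the minima on both sides were optimised at B3LYP-D3(BJ)/def2-SVP in the gas phase. Every other level in this answer is a single point on those structures. Two things are open. How high does the saddle point lie above the two separated molecules? And what is the reaction energy between the relaxed molecules of the two sides?

For the energies, unless something else is named, barriers are counted from the separated molecules and given in electronic energy, in the gas phase, at B3LYP-D3(BJ)/def2-SVP. The calculation finds a 6.2 kcal/mol barrier above the separated molecules, in electronic energy at B3LYP-D3(BJ)/def2-SVP in the gas phase for the saddle point. For the step as a whole it yields a -26.6 kcal/mol reaction energy between the separate, relaxed molecules of the two sides, in electronic energy at B3LYP-D3(BJ)/def2-SVP in the gas phase.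

What do the single points give on those structures? Two of them share one functional and differ in their basis set. The saddle point of the step carries a 13.8 kcal/mol barrier above the separated molecules, in electronic energy at B3LYP/6-31G(d)//B3LYP-D3(BJ)/def2-SVP in the gas phase. The reaction as a whole comes out with a -23.3 kcal/mol reaction energy between the separate, relaxed molecules of the two sides, in electronic energy at B3LYP/6-31G(d)//B3LYP-D3(BJ)/def2-SVP in the gas phase. With B3LYP-D3(BJ)/def2-SVP as the reference, B3LYP/6-31G(d)//B3LYP-D3(BJ)/def2-SVP gives a barrier, counted from the separated molecules, that is 7.6 kcal/mol higher, in electronic energy in the gas phase.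

How does the other basis set read? The saddle point now carries a 13.3 kcal/mol barrier above the separated molecules, in electronic energy at B3LYP/def2-SVP//B3LYP-D3(BJ)/def2-SVP in the gas phase. For the reaction the calculation has a -18.6 kcal/mol reaction energy between the separate, relaxed molecules of the two sides, in electronic energy at B3LYP/def2-SVP//B3LYP-D3(BJ)/def2-SVP in the gas phase. With B3LYP-D3(BJ)/def2-SVP as the reference, B3LYP/def2-SVP//B3LYP-D3(BJ)/def2-SVP gives a barrier, counted from the separated molecules, that is 7.1 kcal/mol higher, in electronic energy in the gas phase.

Next comes a different functional on the basis set of the optimisation. Here the saddle point stands at a 3.7 kcal/mol barrier above the separated molecules, in electronic energy at PBE0-D3(BJ)/def2-SVP//B3LYP-D3(BJ)/def2-SVP in the gas phase. The two sides of the reaction are separated by a -31.2 kcal/mol reaction energy between the separate, relaxed molecules of the two sides, in electronic energy at PBE0-D3(BJ)/def2-SVP//B3LYP-D3(BJ)/def2-SVP in the gas phase. With B3LYP-D3(BJ)/def2-SVP as the reference, PBE0-D3(BJ)/def2-SVP//B3LYP-D3(BJ)/def2-SVP gives a barrier, counted from the separated molecules, that is 2.5 kcal/mol lower, in electronic energy in the gas phase.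

The remaining single point departs from the optimisation in functional and in basis set alike. The saddle point then carries a 15.1 kcal/mol barrier above the separated molecules, in electronic energy at ωB97X-D/6-311+G(d,p)//B3LYP-D3(BJ)/def2-SVP in the gas phase. The reaction comes out with a -24.0 kcal/mol reaction energy between the separate, relaxed molecules of the two sides, in electronic energy at ωB97X-D/6-311+G(d,p)//B3LYP-D3(BJ)/def2-SVP in the gas phase. With B3LYP-D3(BJ)/def2-SVP as the reference, ωB97X-D/6-311+G(d,p)//B3LYP-D3(BJ)/def2-SVP gives a barrier, counted from the separated molecules, that is 8.9 kcal/mol higher, in electronic energy in the gas phase. Outside that comparison, ωB97M-V/def2-TZVP, which benchmarks usually find more accurate, gives this step a barrier of 12.4 kcal/mol and a reaction energy of -31.2 kcal/mol on the same geometries.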